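`COC(=O)[N:6]=[N+:5]=[N-:1].NC(=O)[CH:3]=[CH2:8]>>COC(=O)[N:6]1[N:5]=[N:1][C@@H:3](C(N)=O)[CH2:8]1`

`COC(=O)[N:6]=[N+:5]=[N-:1].C[CH:3]=[CH2:8]>>COC(=O)[N:6]1[N:5]=[N:1][C@H:3](C)[CH2:8]1`

One class holds both reactions shown: taken from left to right as drawn, either one is a 1,3-dipolar cycloaddition of an azide to an alkene.

The group on C3 is the single change between the two structures: a carbamoyl group in the carbamoyl member, a methyl group in the methyl member. The left-hand side of each reaction holds two separate molecules. One is an azide with the chain N6, N5, N1 and a methoxycarbonyl group on N6; the other is an alkene with a double bond between the terminal methylene carbon C8 and C3. The right-hand side holds one molecule, with a five-membered ring of N6, N5, N1, C3 and C8. In both members, the right-hand side has two bonds that the left-hand side lacks: N6-C8 and N1-C3 form. C8-C3 drops to a single bond, and N6-N5 drops to a single bond. The formal charges on N5 and N1 are gone on the right-hand side. In each member the changed group is bonded directly to C3, an atom whose bonds change, on both sides of the reaction; on the right-hand side, C3 is the ring carbon bonded to N1 and C8.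

For both members the reaction energy is taken between the separate, relaxed molecules of the two sides, right-hand side less left-hand side; what is compared throughout is the electronic reaction energy at B3LYP-D3(BJ)/def2-SVP; the structures of reactants and products were optimised once, in the gas phase, and both media use them; which member has the lower, that is the more negative, reaction energy is said only for differences above 1.0 kcal/mol. Taken in the gas phase, the reaction energy is -31.5 kcal/mol in the carbamoyl member's case and -30.3 kcal/mol in the methyl member's; the carbamoyl member's reaction energy is the lower of the two, by 1.2 kcal/mol. For the reaction energy in a conductor-like polarizable continuum model of toluene the calculation returns -31.1 kcal/mol for the carbamoyl member and -31.8 kcal/mol for the methyl member; with a difference of 0.7 kcal/mol no lower member is named. Subtracting the carbamoyl member's reaction energy from the methyl member's gives the energy of a formal exchange: the methyl member's reaction forwards, the carbamoyl member's backwards. Putting the conductor-like model of toluene in place of the gas phase shifts the carbamoyl member's reaction energy by +0.4 kcal/mol and the methyl member's by -1.5 kcal/mol; the difference reads +1.2 kcal/mol in the gas phase and -0.7 kcal/mol in the conductor-like model of toluene and so changes by 1.9 kcal/mol. Within the class (837 counted pairs from 758 reactions), a reaction energy shifts by 0.5 kcal/mol in the median, a difference by 0.3 kcal/mol (sizes only); eight in ten differences change by 0.7 kcal/mol at most; of 574 pairs with a lower member in the gas phase, that member is still the lower in the conductor-like model of toluene in 541, the other one in none, and the call is too close in 33; the pairs counted for the class include this pair. For a pair of the class that was not counted, take the difference as it stands in the gas phase and use that value in the conductor-like model of toluene: eight pairs out of ten stay within 0.7 kcal/mol; the ranking is kept in 541 of 574 ranked pairs; for a single reaction energy the median shift is 0.5 kcal/mol: above a difference's 0.3 kcal/mol, yet under twice that; the 0.7 kcal/mol reflects how the differences scatter, not how accurate the continuum model is. This pair: a change of 1.9 kcal/mol in the difference, outside the 0.7 kcal/mol that covers eight pairs in ten; the ranking that can be given in the gas phase, with the carbamoyl member lower, is too close to call in the conductor-like model of toluene.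

How often such an estimate holds was counted on some computed cases of the class; for further cases it may hold less often.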